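How high is the barrier of this step, and does that number depend on where I start counting?

Let us begin with what sits on the reacting atoms in `CS(=O)(=O)[N:5]=[N+:4]=[N-:8].CO[C:2]#[CH:6]>>CO[c:2]1[n:8][n:4][n:5](S(C)(=O)=O)[cH:6]1`. In the azide, N5 carries the methylsulfonyl group, N4 stands in the middle and N8 is the open end. In the alkyne, C2 carries the methoxy group and C6 carries a hydrogen. Two bonds form: N5-C6 and N8-C2. The product is a ring of five atoms. As drawn, from left to right, this step is a 1,3-dipolar cycloaddition of an azide to an alkyne.

What could someone foresee from the drawing alone? The forecaster reasoned that the sulfonyl group would lower the azide's empty orbital. It expected the methoxy group to concentrate nucleophilic character on C6. The forecaster thought the natural pairing would join C6 to N8, and it reasoned that the pairing drawn here would gain less from charge transfer. It expected a barrier above that of a well-matched pairing, yet it thought a small frontier-orbital gap would keep that barrier in check. For the energy of the whole step, the forecaster reasoned that two strong sigma bonds and a new ring would more than repay the lost alkyne pi bond and the azide's multiple bonding. It also expected the methoxy lone pair to delocalise into the ring.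

Before any number, we fix the terms of the count. Here the level is ωB97M-V/def2-TZVP//B3LYP-D3(BJ)/def2-SVP in the gas phase, energies are told in electronic energy and a barrier is measured from the separated molecules, save where something else is named. On that footing the calculation arrives at a barrier that comes to 22.6 kcal/mol in electronic energy above the separated molecules at ωB97M-V/def2-TZVP//B3LYP-D3(BJ)/def2-SVP in the gas phase. The blind forecast of 19.0 kcal/mol for the barrier in electronic energy above the separated molecules at ωB97M-V/def2-TZVP//B3LYP-D3(BJ)/def2-SVP in the gas phase came out 3.6 kcal/mol too low.

Now your second question, the starting point. The two partners can also sit as a complex, and that gives a second zero. From there the calculation reaches a barrier that comes to 27.7 kcal/mol in electronic energy above the complex of the two partners at ωB97M-V/def2-TZVP//B3LYP-D3(BJ)/def2-SVP in the gas phase. The gap between the two zeros can also be read at the level of the geometries. Counted from the complex of the two partners the barrier in electronic energy at B3LYP-D3(BJ)/def2-SVP in the gas phase is 8.4 kcal/mol higher than counted from the separated molecules. The depth of the complex is no sharp number here: in a double-zeta basis close partners borrow each other's basis functions, and that lowers both the complex and the transition state by a few kcal/mol against the separated molecules.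

The method is the next thing to vary. With the saddle point and the minima on both sides kept as optimised at B3LYP-D3(BJ)/def2-SVP, the barrier in electronic energy above the separated molecules in the gas phase comes to 15.4 kcal/mol at B3LYP-D3(BJ)/def2-SVP, 25.3 kcal/mol at M06-2X/def2-TZVP, 16.0 kcal/mol at PBE0-D3(BJ)/def2-SVP, 21.9 kcal/mol at ωB97X-D/6-311+G(d,p) and 22.6 kcal/mol at ωB97M-V/def2-TZVP. Taking the shifts in turn, in electronic energy in the gas phase, the change from B3LYP-D3(BJ)/def2-SVP to M06-2X/def2-TZVP//B3LYP-D3(BJ)/def2-SVP raises the barrier, counted from the separated molecules, by 9.9 kcal/mol. Next, in electronic energy in the gas phase, the change from B3LYP-D3(BJ)/def2-SVP to ωB97X-D/6-311+G(d,p)//B3LYP-D3(BJ)/def2-SVP raises the barrier, counted from the separated molecules, by 6.5 kcal/mol. To close the methods, in electronic energy in the gas phase, the change from B3LYP-D3(BJ)/def2-SVP to PBE0-D3(BJ)/def2-SVP//B3LYP-D3(BJ)/def2-SVP moves the barrier, counted from the separated molecules, by 0.6 kcal/mol: the two values count as about the same.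

The continuum solvents come last. For acetonitrile, the barrier, counted from the separated molecules, rises by 3.0 kcal/mol on the way from the gas phase into a conductor-like polarizable continuum model of acetonitrile, at B3LYP-D3(BJ)/def2-SVP, in electronic energy, and the barrier, counted from the separated molecules, rises by 1.4 kcal/mol on the way from the gas phase into the SMD (solvation model based on density) continuum model of acetonitrile, at B3LYP-D3(BJ)/def2-SVP, in electronic energy. For toluene, the barrier, counted from the separated molecules, rises by 1.7 kcal/mol on the way from the gas phase into a conductor-like polarizable continuum model of toluene, at B3LYP-D3(BJ)/def2-SVP, in electronic energy, and the barrier, counted from the separated molecules, moves by 0.0 kcal/mol on the way from the gas phase into the SMD (solvation model based on density) continuum model of toluene, at B3LYP-D3(BJ)/def2-SVP, in electronic energy: the two values count as about the same.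

Finally, see where the step leads. The path has a -67.1 kcal/mol reaction energy in electronic energy between the minima at the two ends of the path at B3LYP-D3(BJ)/def2-SVP in the gas phase. It also has a -68.8 kcal/mol reaction energy in electronic energy between the minima at the two ends of the path at ωB97M-V/def2-TZVP//B3LYP-D3(BJ)/def2-SVP in the gas phase. The two sides show a -73.9 kcal/mol reaction energy in electronic energy between the separate, relaxed molecules of the two sides at ωB97M-V/def2-TZVP//B3LYP-D3(BJ)/def2-SVP in the gas phase. The blind forecast of -57.0 kcal/mol for the reaction energy in electronic energy between the separate, relaxed molecules of the two sides at ωB97M-V/def2-TZVP//B3LYP-D3(BJ)/def2-SVP in the gas phase came out 16.9 kcal/mol too high.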